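Take the two molecules as they are drawn, `COC(=O)[N:8]=[N+:1]=[N-:9]` and `FC(F)[C:2]#[CH:5]`. In the first, the ester group sits directly on N8, N1 is the middle nitrogen of the chain, and N9 is its bare end. In the second, the difluoromethyl group sits on C2 of the triple bond, while C5 carries a hydrogen. That makes one substituted nitrogen end, one bare nitrogen end, one substituted carbon and one carbon with a hydrogen. What can these two molecules do? N8 and N9 are the ends of the chain, C2 and C5 are the ends of the triple bond, and each nitrogen end can take either carbon end. That gives you a fork with two branches.

One branch is `COC(=O)[N:8]=[N+:1]=[N-:9].FC(F)[C:2]#[CH:5]>>COC(=O)[n:8]1[n:1][n:9][cH:5][c:2]1C(F)F`. Call it the substituted carbon at substituted nitrogen path: N8-C2 forms and N9-C5 forms, and the ring `COC(=O)n1nncc1C(F)F` carries its two groups on neighbouring atoms. The other branch is `COC(=O)[N:8]=[N+:1]=[N-:9].FC(F)[C:2]#[CH:5]>>COC(=O)[n:8]1[n:1][n:9][c:2](C(F)F)[cH:5]1`. Call it the substituted carbon at terminal nitrogen path: N8-C5 forms and N9-C2 forms, and in the ring `COC(=O)[n:8]1[cH:5][c:2](C(F)F)[n:9][n:1]1` the atom C5 stands between N8 and C2. Each product as drawn is a five-membered ring. On either branch two bonds form, both from carbon to nitrogen.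

What would you expect from the structures alone, with no calculation at hand? The forecaster reasoned that C2 on N8 would put the two groups on adjacent ring atoms. It reasoned that the alternative would separate them across the ring. The forecaster argued that N9 should accept electron density most readily and that C2 should be the poorer donor. It judged that the developing charge should be handled better with C2 on N9 and C5 on N8. The forecaster thought that the largest orbital amplitudes should lie on N8 and C5 and that these ends should bond first. The forecaster expected that the substituted carbon at terminal nitrogen path would have the lower barrier.

Here the level is ωB97M-V/def2-TZVP//B3LYP-D3(BJ)/def2-SVP in the gas phase, energies are told in electronic energy and a barrier is measured from the separated molecules, save where something else is named. The blind forecast that the substituted carbon at terminal nitrogen path would have the lower barrier does not hold: the barrier in electronic energy above the separated molecules at ωB97M-V/def2-TZVP//B3LYP-D3(BJ)/def2-SVP in the gas phase on the substituted carbon at terminal nitrogen path, 19.3 kcal/mol, and that on the substituted carbon at substituted nitrogen path, 19.3 kcal/mol, are about the same.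

What do the two transition states look like, then? The bond orders are of Wiberg's kind, in the IAO basis, at B3LYP-D3(BJ)/def2-SVP. Start with the pairing of C2 and N8, where you find lengths of 2.19 Å for N8-C2 and 2.15 Å for N9-C5 at the transition state of the substituted carbon at substituted nitrogen path. How far have these two bonds come? N8-C2 has made 21% of its change in bond order, and N9-C5 has made 24% of its change in bond order.

Turn now to the pairing of C2 and N9, which shows lengths of 2.17 Å for N8-C5 and 2.20 Å for N9-C2 at the transition state of the substituted carbon at terminal nitrogen path. Ask the same question here. N8-C5 has made 22% of its change in bond order, and N9-C2 has made 22% of its change in bond order.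

Now the heights. How far apart do the two saddle points stand? The barrier in electronic energy above the separated molecules at ωB97M-V/def2-TZVP//B3LYP-D3(BJ)/def2-SVP in the gas phase of the substituted carbon at substituted nitrogen path and that of the substituted carbon at terminal nitrogen path lie 0.0 kcal/mol apart, which counts as about the same. The substituted carbon at terminal nitrogen path and the substituted carbon at substituted nitrogen path lie too close to name a winner.

Within each saddle point, how do the two new bonds compare? N8-C2 at the transition state of the substituted carbon at substituted nitrogen path, 2.19 Å, is longer than N9-C5, 2.15 Å. N8-C5 at the transition state of the substituted carbon at terminal nitrogen path, 2.17 Å, and N9-C2, 2.20 Å, are about the same. At the transition state of the substituted carbon at terminal nitrogen path, N8-C5 and N9-C2 are about equally far along.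

And where do the saddle points stand along the way from the separated molecules to the rings? The transition state is early in both paths.

What about the far side of the fork, the two rings themselves? The reaction energy in electronic energy between the separate, relaxed molecules of the two sides at ωB97M-V/def2-TZVP//B3LYP-D3(BJ)/def2-SVP in the gas phase on the substituted carbon at substituted nitrogen path, -68.5 kcal/mol, is higher than that on the substituted carbon at terminal nitrogen path, -70.8 kcal/mol.

And the barriers from the method that produced the geometries? The barrier in electronic energy above the separated molecules at B3LYP-D3(BJ)/def2-SVP in the gas phase on the substituted carbon at terminal nitrogen path, 12.7 kcal/mol, and that on the substituted carbon at substituted nitrogen path, 12.4 kcal/mol, are about the same.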